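`CC(=O)OC[C:9](=[O:2])[CH:10]=[C:8]=[O:3].[CH:1]#[CH:7]`

If the group on C9 is acetoxymethyl in one reaction and 3-methoxyphenyl in the other, what does that swap do to the addition of acetylene?

Good question; let us begin with the drawing, before any energy. The acetoxymethyl case is `CC(=O)OC[C:9](=[O:2])[CH:10]=[C:8]=[O:3].[CH:1]#[CH:7]>>CC(=O)OC[c:9]1[o:2][cH:1][cH:7][c:8](=[O:3])[cH:10]1`. In the other case, `CC(=O)OC[C:9](=[O:2])[CH:10]=[C:8]=[O:3]` is replaced by `COc1cccc([C:9](=[O:2])[CH:10]=[C:8]=[O:3])c1`, and the partner is the same acetylene, `C#C`. Look at what is attached to C9. It carries O2 and is bonded to C10, and C10 is bonded to the ketene carbon C8, which carries O3. In the first molecule, C9 bears a saturated carbon that holds the ester oxygen. In the second, C9 bears a carbon of a benzene ring, with the methoxy group meta to that attachment.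

Two bonds form, O2-C1 and C8-C7. C9 takes part in neither of them, but it is bonded directly to O2, which takes part in one. The product drawn has a six-membered ring.

Now, what might one guess from this alone? The forecaster reasoned that the barrier would depend on how electron poor the ketene is and on how much conjugation it would have to give up. The forecaster expected the 3-methoxyphenyl ring to conjugate with the ketone carbonyl and to act as a mild donor. That donation, it reasoned, would have to be partly sacrificed as C9 moved toward the ring geometry. The forecaster argued that the acetoxymethyl group would withdraw electrons inductively and would have no conjugation to lose. The forecaster concluded that the acetoxymethyl member would have the lower barrier, and it guessed the size of the gap as well.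

What follows is electronic energy at ωB97M-V/def2-TZVP on geometries from B3LYP-D3(BJ)/def2-SVP in the gas phase wherever nothing else is named, with each barrier counted from the separated molecules. The blind forecast that the acetoxymethyl member would have the lower barrier holds: the barrier in electronic energy above the separated molecules at ωB97M-V/def2-TZVP//B3LYP-D3(BJ)/def2-SVP in the gas phase for the 3-methoxyphenyl member, 23.7 kcal/mol, is higher than that for the acetoxymethyl member, 22.5 kcal/mol. On the size of the gap, the blind forecast of 1.5 kcal/mol for the gap by which the acetoxymethyl member would lie below the other, both barriers taken in electronic energy above the separated molecules at ωB97M-V/def2-TZVP//B3LYP-D3(BJ)/def2-SVP in the gas phase, came out 0.3 kcal/mol too large, which counts as a hit. Read from one member to the other, the barrier in electronic energy above the separated molecules at ωB97M-V/def2-TZVP//B3LYP-D3(BJ)/def2-SVP in the gas phase of the 3-methoxyphenyl member lies 1.2 kcal/mol above that of the acetoxymethyl member.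

Next, look at the transition states, one forming bond at a time. Begin with O2-C1, which closes on the oxygen bonded to the carbon that carries the varied group. Then take C8-C7, which closes at the ketene carbon, two bonds away from C9. One definition is needed here: by bond order is meant the Wiberg bond order in the IAO basis, at B3LYP-D3(BJ)/def2-SVP. With that in hand, the two members are about the same in the O2-C1 distance, the C8-C7 distance, the mean share of their change in bond order that the two forming bonds have made and the synchronicity, all at the transition state. As for the place of the saddle point on the path, the transition state is early in both members.

Now go to the end of the step, the rings `CC(=O)OCc1cc(=O)cco1` and `COc1cccc(-c2cc(=O)cco2)c1`. Here, the reaction energy in electronic energy between the separate, relaxed molecules of the two sides at ωB97M-V/def2-TZVP//B3LYP-D3(BJ)/def2-SVP in the gas phase for the acetoxymethyl member, -56.4 kcal/mol, and that for the 3-methoxyphenyl member, -56.5 kcal/mol, are about the same.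

Finally, take the barriers from the geometry calculation itself. The barrier in electronic energy above the separated molecules at B3LYP-D3(BJ)/def2-SVP in the gas phase for the acetoxymethyl member, 15.9 kcal/mol, and that for the 3-methoxyphenyl member, 15.7 kcal/mol, are about the same.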